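`COC(=O)Oc1cccc(-[n:4]2[n:5][n:8][c:9](C)[n:6]2)c1`

The bonds to be broken and made all lie among N4, N5, N6, N8 and C9 in the reaction as drawn: `COC(=O)Oc1cccc(-[n:4]2[n:5][n:8][c:9](C)[n:6]2)c1>>COC(=O)Oc1cccc([N-:4][N+:6]#[C:9]C)c1.[N:5]#[N:8]`. The step drawn here, read from left to right, is a loss of dinitrogen from a 2-substituted tetrazole to a nitrile imine.

The reactant `COC(=O)Oc1cccc(-[n:4]2[n:5][n:8][c:9](C)[n:6]2)c1` holds a five-membered ring of four nitrogen atoms and one carbon atom, joined in the sequence N4, N5, N8, C9, N6 and back to N4. C9 carries a methyl group. N4 carries a benzene ring, and that benzene ring bears, meta to N4, the oxygen atom of a methyl carbonate group. N5, N6 and N8 carry no substituent, and the reactant is drawn without formal charges. Two bonds break, C9-N8 and N4-N5, and no new bond is drawn between atoms that were apart. These two cuts divide the ring into two pieces. One piece consists of N5 and N8: it is dinitrogen, `[N:5]#[N:8]`, and N5-N8 is drawn as a triple bond. The other piece is the open chain `C[C:9]#[N+:6][N-:4]c1cccc(OC(=O)OC)c1`, in which N4 is bonded to the benzene ring and to N6, and N6 is bonded to C9, which keeps its methyl group. There N4 bears a formal negative charge, N6 bears a formal positive charge, and C9-N6 is drawn as a triple bond.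

Every structure stays as optimised in the gas phase; a solvent model changes the energy alone; the level is B3LYP-D3(BJ)/def2-SVP throughout, and the kind of energy is electronic; as its zero a barrier has the reactant at its lowest located minimum. The barrier of this step is 40.0 kcal/mol in a conductor-like polarizable continuum model of acetonitrile, 40.7 kcal/mol in the SMD (solvation model based on density) continuum model of acetonitrile, and the shift is +0.7 kcal/mol. Taking the 274 counted steps of the class together, the same change of model shifts the barrier by +1.1 kcal/mol in the median, and by +0.7 kcal/mol to +1.3 kcal/mol in eight of ten; this step belongs to those counted and lies at the lower edge of that span. Where a further step of this class comes in, the barrier in the SMD model of acetonitrile is estimated as the one in the conductor-like model of acetonitrile plus 1.1 kcal/mol; the margin on that is 0.4 kcal/mol, the farthest that the span runs from its median; what the margin covers is the shift's spread among the counted steps, not a model's error. Carried out on this step, the rule gives 40.0 kcal/mol plus 1.1 kcal/mol, that is 41.1 kcal/mol, while the SMD model of acetonitrile gives 40.7 kcal/mol, so that 0.4 kcal/mol lies between the two, inside the margin; without the 1.1 kcal/mol of the rule the gap is 0.7 kcal/mol.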